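`c1c2[c:8]([n:6](-[c:1]3[c:9]4[cH:5]cc(cc4o[n:7]3)OC)[c:4](c2Cc2cc(O[C@H](C)C(=O)O)ccc2Cl)[CH3:2])[cH:3]cc1OC(F)(F)F`

Start with the neighbours of the bond N6-C1 in this molecule: `c1c2[c:8]([n:6](-[c:1]3[c:9]4[cH:5]cc(cc4o[n:7]3)OC)[c:4](c2Cc2cc(O[C@H](C)C(=O)O)ccc2Cl)[CH3:2])[cH:3]cc1OC(F)(F)F`. Next to the axis, C4 bears a methyl group, C8 belongs to a fused ring, C9 belongs to a fused ring and N7 is bare. Take each half in turn. N6 sits in a five-membered ring fused to a benzene ring, and that benzene ring carries a trifluoromethoxy group. C1 sits in another five-membered ring, where N7 is bonded to a ring oxygen, and this ring is also fused to a benzene ring, which carries a methoxy group. Farther out, a methylene link joins the ring of N6 to a chlorobenzene ring, and an ether oxygen on that ring leads to a propanoic acid chain. What moves here? Both ring systems turn about N6-C1, and the side chains simply ride along. What happens here is the passage of two linked aromatic rings through one plane. Now look at the named hydrogens: H2 belongs to the methyl group on C4, H3 to the ring carbon beside C8, and H5 to the ring carbon beside C9. The drawing leaves you some questions. How far does the turn go, which neighbours meet, how near do they come, and what does the passage cost? OrbMol v2 (a neural network potential) yielded both geometries and energies. The twist about N6-C1 reads 15° at the top of the barrier, against about 50° in the starting form and about 50° in the final form. At the top of the barrier C4 faces N7 and C8 faces C9. The torsion angle C4-N6-C1-C9 is -175° at the top of the barrier. How near do the neighbours come? Where C4 passes N7, the nearest approach is H2···N7 at 2.49 Å. Where C8 passes C9, the nearest approach is H3···H5 at 1.68 Å. The potential stands in for ωB97M-V with def2-TZVPD. And what of the bond itself? At the top of the barrier N6-C1 is 1.41 Å; it is 1.39 Å in the starting form and 1.39 Å in the final form. What about the angle at N6? The angle C8-N6-C1 moves from 125° in the starting form to 127° at the top of the barrier and to 124° in the final form. Now for the cost. Counting starts at the first minimum, with gas-phase electronic energy. The path crosses a saddle point 13.2 kcal/mol above the start. The barrier is that of a single initial conformer. And where does the path finish? The end lies at 0.2 kcal/mol against the start, which counts as level. One last note on the route you have just walked. A second flat form, C4 beside C9, was left out.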